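`FC(F)(F)[C:7]#[N+:4][O-:6].COB(OC)[C:8]#[CH:2]`

Five atoms, one ring: that is where I begin. C7, N4 and O6 come from `FC(F)(F)[C:7]#[N+:4][O-:6]`, and C8 and C2 come from the partner, here `COB(OC)[C:8]#[CH:2]`. The whole change as drawn, for the dimethoxyboryl member, is `FC(F)(F)[C:7]#[N+:4][O-:6].COB(OC)[C:8]#[CH:2]>>COB(OC)[c:8]1[c:7](C(F)(F)F)[n:4][o:6][cH:2]1`.

I read the bonds off the drawing. Two bonds form: C7-C8 and O6-C2. Nothing breaks as drawn. C7-N4 and C8-C2 are drawn triple on the left, and both end up inside the new ring on the right. The formal charges on N4 and O6 are gone in the product. C7 carries the trifluoromethyl group in every member, and C2 carries a hydrogen in every member.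

Now the difference. One position varies: the group on C8. That group sits directly on a reacting atom, the one that takes the new bond to C7. The other partners are `[CH:2]#[C:8]C1CC1` for the cyclopropyl member, `[CH:2]#[C:8]COC` for the methoxymethyl member and `[CH:2]#[C:8]OCC` for the ethoxy member. I sort them by the atom attached to C8. The dimethoxyboryl member puts boron there. The cyclopropyl and methoxymethyl members put carbon there, and in the methoxymethyl member an oxygen stands one carbon away from C8. The ethoxy member puts oxygen directly on C8. That makes three groups of members.

Two questions, then. How high is each barrier? And which other quantity moves with it?

I need energies now. For all that comes, unless something else is named, barriers are counted from the separated molecules and given in electronic energy, in the gas phase, at ωB97M-V/def2-TZVP//B3LYP-D3(BJ)/def2-SVP.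

I pair the boron group with the cyclopropyl group: the barrier in electronic energy above the separated molecules at ωB97M-V/def2-TZVP//B3LYP-D3(BJ)/def2-SVP in the gas phase for the dimethoxyboryl member, 10.3 kcal/mol, is lower than that for the cyclopropyl member, 13.7 kcal/mol. The two members with an ether oxygen in the group make the second pair: the barrier in electronic energy above the separated molecules at ωB97M-V/def2-TZVP//B3LYP-D3(BJ)/def2-SVP in the gas phase for the methoxymethyl member, 12.7 kcal/mol, is lower than that for the ethoxy member, 14.1 kcal/mol. The four members span a range of 3.8 kcal/mol between the lowest and the highest value of the barrier in electronic energy above the separated molecules at ωB97M-V/def2-TZVP//B3LYP-D3(BJ)/def2-SVP in the gas phase in the series.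

One quantity at a time. Does the reaction energy move with the barrier? For the closure of the ring, in rising order of the reaction energy in electronic energy between the separate, relaxed molecules of the two sides at ωB97M-V/def2-TZVP//B3LYP-D3(BJ)/def2-SVP in the gas phase: the ethoxy member, -91.9 kcal/mol, and the methoxymethyl member, -91.3 kcal/mol, about the same; the cyclopropyl member, -89.7 kcal/mol; the dimethoxyboryl member, -87.2 kcal/mol. I set that beside the barriers and move on.

I turn to the bonds themselves. Bond orders are Wiberg bond orders in the IAO basis, at B3LYP-D3(BJ)/def2-SVP. How far have C7-C8 and O6-C2 come at the saddle point? The transition state is early in all four members.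

How evenly do the two change? The calculation finds a synchronicity of 0.93 at the transition state of the dimethoxyboryl member and a synchronicity of 0.89 at the transition state of the cyclopropyl member. The remaining two members carry a synchronicity of 0.88 at the transition state of the methoxymethyl member and a synchronicity of 0.85 at the transition state of the ethoxy member. At the transition state of the methoxymethyl member, C7-C8 and O6-C2 are about equally far along.

Distances are left. I take C7-C8 on its own: in rising order of the length of C7-C8 at the transition state: the ethoxy member, 2.17 Å; the cyclopropyl member, 2.23 Å, and the methoxymethyl member, 2.24 Å, and the dimethoxyboryl member, 2.26 Å, about the same. Now O6-C2, the bond that closes at the carbon bearing the hydrogen: in rising order of the length of O6-C2 at the transition state: the dimethoxyboryl member, 2.31 Å; the cyclopropyl member, 2.37 Å, and the methoxymethyl member, 2.39 Å, about the same; the ethoxy member, 2.47 Å.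

Does the O6-C2 distance go with the barrier here?

Among the four members, in every pair that differs in both, the lower barrier in electronic energy above the separated molecules at ωB97M-V/def2-TZVP//B3LYP-D3(BJ)/def2-SVP in the gas phase goes with the shorter O6-C2 distance at the transition state.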